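Look at the groups before anything else, here in `C/[N+:2]([CH2-:3])=[CH:8]/C#N.C/[CH:9]=[CH:5]/C#N>>C[N:2]1[CH2:3][C@@H:9](C)[C@H:5](C#N)[C@H:8]1C#N`. What sits on the charged partner? N2 carries a formal plus charge and a methyl group. C3 beside it is a methylene end with a formal minus charge, and C8, joined to N2 by a double bond, carries a cyano group and one hydrogen. And on the neutral partner? Its double bond runs between C9, which carries a methyl group, and C5, which carries a cyano group, and these two groups are drawn trans across that bond.

Which atoms have to meet? Read the product for that: it is a five-membered ring of one nitrogen and four carbons. Walk round it from N2 and you pass C3, C9, C5 and C8, and then you are back at N2. So the methylene end C3 is bonded to C9, the carbon with the methyl group, and the two carbons with cyano groups, C5 and C8, are bonded to each other. What must change, then? C3-C9 forms, C8-C5 forms, and C5-C9 and N2-C8 each drop to a single bond. Both new bonds belong to this same step.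

What becomes of the groups? Each stays on its carbon, so the two cyano groups stand on neighbouring ring atoms, and the methyl group on C9 stands between them and the ring methylene. Count the hydrogens too: C3 has two on both sides, and C5, C8 and C9 have one each, so no hydrogen moves. Every atom of both partners stands in the product, and nothing in it bears a formal charge. C5, C8 and C9 are stereocentres as drawn.

Which shape does the transition state of this step have? It is endo. And how high is the barrier to reach it?

Energies are electronic, at B3LYP-D3(BJ)/def2-SVP; the barrier is counted from the complex of the two partners; each number in a solvent rests on single points at the gas-phase geometries and is set against the gas phase; 0.5 kcal/mol or less counts as about the same. For this step, the calculation finds a barrier of 6.4 kcal/mol in the gas phase. The conductor-like model lowers the barrier by 1.2 kcal/mol in acetonitrile and lowers it by 0.6 kcal/mol in toluene. SMD lowers the barrier by 1.1 kcal/mol in acetonitrile and lowers it by 0.3 kcal/mol in toluene: the second counts as about the same as in the gas phase. For each solvent the two continuum models, the conductor-like one and SMD, give barriers within 0.5 kcal/mol of each other. The charges are IAO charges. The labelled atoms are the atoms of the product's ring as drawn, N2, C3, C9, C5 and C8, and at them C3-C9 forms, C8-C5 forms, and C5-C9 and N2-C8 each drop to a single bond. Signs aside, the labelled atoms bear 0.15 e less charge at the transition state than at the reactant end of the path. In every 100 steps computed alike whose labelled atoms bear over 0.10 e less charge, signs aside, at the transition state, acetonitrile in the conductor-like model lowers the barrier in 31, raises it in 33 and leaves it about the same in 36: this step belongs to the 31 with the lower barrier; in SMD acetonitrile lowers this step's barrier.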